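From `C[c:10]1[n:7][n:2][cH:9][n:8][n:5]1.C1CC1[CH:6]=[CH2:4]>>C[C@:10]12[N:7]=[N:2][C@H:9]([N:8]=[N:5]1)[C@H:6](C1CC1)[CH2:4]2`, the job is to make C10-C4 and C9-C6, and no bond has to break outright. As drawn, from left to right, this step is a Diels-Alder reaction of an azine with an alkene. On the left stands the azine `C[c:10]1[n:7][n:2][cH:9][n:8][n:5]1`, a six-membered ring of four nitrogens and two carbons. The ring atoms run C10, N7, N2, C9, N8, N5, with two nitrogens between the ring carbons on either side. C10 carries the methyl group and C9 carries a hydrogen. The partner is the alkene `C1CC1[CH:6]=[CH2:4]`, whose double bond joins C6 and C4. C6 carries a hydrogen and the cyclopropyl group, and C4 is the methylene end. On the right stands a single molecule, the bridged bicycle `C[C@:10]12[N:7]=[N:2][C@H:9]([N:8]=[N:5]1)[C@H:6](C1CC1)[CH2:4]2`. The two alkene carbons now form one bridge between C10 and C9, and C4-C6 is a single bond there. The other two bridges are N7-N2 and N5-N8, each a double bond between nitrogens. C10-N7, C10-N5, N2-C9 and N8-C9 are single bonds in the product. The product is drawn with a set configuration at C10, C9 and C6. Electronic energies in the gas phase are used throughout; a reaction energy is the difference between the separate, relaxed molecules of the two sides; the geometries come from B3LYP-D3(BJ)/def2-SVP and stay the same at both levels. This step's reaction energy is -22.5 kcal/mol at B3LYP-D3(BJ)/def2-SVP and -26.2 kcal/mol at ωB97M-V/def2-TZVP: a shift of -3.7 kcal/mol. In this class, with 586 steps counted, the shift has a median of -3.8 kcal/mol, eight of ten from -5.1 kcal/mol to -2.7 kcal/mol; this step, one of those counted, lies inside that span. As to a further step of the class, the estimate of the reaction energy at ωB97M-V/def2-TZVP is the value at B3LYP-D3(BJ)/def2-SVP less 3.8 kcal/mol, usually to within 1.3 kcal/mol, that span's farthest reach from its median; that margin is on the change of level alone. Applied to this step, the rule turns -22.5 kcal/mol into -26.3 kcal/mol (less 3.8 kcal/mol); the calculation at ωB97M-V/def2-TZVP has -26.2 kcal/mol; the difference, 0.1 kcal/mol, is inside the margin.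

How often such an estimate holds was counted on some computed cases of the class; for further cases it may hold less often.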